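Question: starting from `[CH2:5]=[S+:9][O-:1].C[C:3]#[C:6]C(F)(F)F>>C[C:3]1=[C:6](C(F)(F)F)[CH2:5][S:9][O:1]1`, which bonds have to be made and broken, and between which labelled atoms?

The step drawn here, read from left to right, is a 1,3-dipolar cycloaddition of a sulfine (a thiocarbonyl oxide) to an alkyne.

Answer: C5-C6 and O1-C3 have to be made, and no bond of the drawing breaks outright. The sulfine `[CH2:5]=[S+:9][O-:1]` is a chain of three atoms: C5, a methylene end with two hydrogens, is double-bonded to S9, which has a formal positive charge and is bonded to O1, which has a formal negative charge. The alkyne `C[C:3]#[C:6]C(F)(F)F` has a triple bond between C3 and C6; C3 bears a methyl group and C6 bears a trifluoromethyl group. The product `C[C:3]1=[C:6](C(F)(F)F)[CH2:5][S:9][O:1]1` is a neutral five-membered ring, which runs O1, C3, C6, C5, S9 and back to O1. In this ring, oxygen O1 is bonded to the methyl-bearing C3, and the methylene carbon C5 is bonded to the trifluoromethyl-bearing C6. C5-S9 drops to a single bond, and S9 carries no formal charge on the product side. C6-C3, a triple bond in the alkyne, is the double bond of the ring.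

Reaction energies are differences between the separate, relaxed molecules of the two sides; the comparison is of electronic energies in the gas phase; both levels are run on one set of geometries, from B3LYP-D3(BJ)/def2-SVP. This step's reaction energy is -64.0 kcal/mol at B3LYP/def2-SVP and -70.4 kcal/mol at B3LYP-D3(BJ)/def2-SVP; the shift is -6.4 kcal/mol. In this class, with 679 steps counted, the same change of level shifts the reaction energy by -8.7 kcal/mol in the median, by -10.6 kcal/mol to -6.5 kcal/mol in eight of ten; this step, one of those counted, lies over that span. On a further step of the class, the estimate of the reaction energy at B3LYP-D3(BJ)/def2-SVP is the value at B3LYP/def2-SVP less 8.7 kcal/mol, with a margin of 2.2 kcal/mol, that span's farthest reach from its median; the margin is on the shift between the two levels alone, not on how accurate either level is. For this step the rule yields -64.0 kcal/mol less 8.7 kcal/mol, that is -72.7 kcal/mol; the value computed at B3LYP-D3(BJ)/def2-SVP is -70.4 kcal/mol; the difference, 2.3 kcal/mol, is outside the margin. A basis as small as def2-SVP describes oxidised sulfur poorly. On the same geometries the more reliable ωB97M-V/def2-TZVP gives this step a reaction energy of -57.7 kcal/mol.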